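In `C/[CH:8]=[CH:7]/CCC/[CH:4]=[C:6](\Cl)[CH:3]=[CH2:2]>>C[C@@H:8]1[CH2:2][CH:3]=[C:6](Cl)[C@@H:4]2CCC[C@H:7]21`, a chlorine atom sits on C6, a methyl group sits on C8, and C4 and C7 each carry one end of a chain of three methylene groups, while C2 is a terminal methylene carbon. As drawn, from left to right, this step is an intramolecular Diels-Alder reaction. Two bonds form, C2-C8 and C4-C7. C3-C6 rises to a double bond, while C2-C3, C6-C4 and C8-C7 each drop to a single bond. The product holds a six-membered ring fused to a five-membered ring. At the saddle point in the calculation, the ring fusion is trans.

How high does that saddle point stand above the reactant? And when one saddle point can be quoted in several kinds of energy and at several levels, which number does the word barrier denote?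

Throughout, the setting, unless another is named: electronic energy, ωB97M-V/def2-TZVP//B3LYP-D3(BJ)/def2-SVP, the gas phase, with a barrier measured from the reactant at its lowest located minimum. On that footing the calculation finds a 30.1 kcal/mol barrier in electronic energy above the reactant at its lowest located minimum at ωB97M-V/def2-TZVP//B3LYP-D3(BJ)/def2-SVP in the gas phase. Each further kind of energy starts from this bare value. The first correction brings a 30.9 kcal/mol barrier in electronic energy with zero-point energy above the reactant at its lowest located minimum at ωB97M-V/def2-TZVP//B3LYP-D3(BJ)/def2-SVP in the gas phase. The next kind of energy gives a 29.6 kcal/mol barrier in enthalpy above the reactant at its lowest located minimum at ωB97M-V/def2-TZVP//B3LYP-D3(BJ)/def2-SVP in the gas phase. Passing to free energy yields a 33.9 kcal/mol barrier in free energy (harmonic, 1 atm) above the reactant at its lowest located minimum at ωB97M-V/def2-TZVP//B3LYP-D3(BJ)/def2-SVP in the gas phase. A separate treatment of the low modes yields a 32.9 kcal/mol barrier in free energy (low modes after Grimme, 1 atm) above the reactant at its lowest located minimum at ωB97M-V/def2-TZVP//B3LYP-D3(BJ)/def2-SVP in the gas phase. The standard state of a free energy names the reference pressure or concentration assigned to each species, and a dissolved species is referred to a fixed concentration. The other standard state brings a 33.9 kcal/mol barrier in free energy (harmonic, 1 M) above the reactant at its lowest located minimum at ωB97M-V/def2-TZVP//B3LYP-D3(BJ)/def2-SVP in the gas phase and a 32.9 kcal/mol barrier in free energy (low modes after Grimme, 1 M) above the reactant at its lowest located minimum at ωB97M-V/def2-TZVP//B3LYP-D3(BJ)/def2-SVP in the gas phase.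

The geometries can stay fixed while the level of the energy evaluation changes. In the calculation, on the geometries optimised at B3LYP-D3(BJ)/def2-SVP, the saddle point's and those of the minima on both sides, the barrier in electronic energy above the reactant at its lowest located minimum in the gas phase comes to 25.8 kcal/mol at B3LYP-D3(BJ)/def2-SVP, 31.6 kcal/mol at B3LYP/6-31G(d), 25.0 kcal/mol at PBE0-D3(BJ)/def2-TZVP and 30.1 kcal/mol at ωB97M-V/def2-TZVP. Two comparisons with the level of the geometries belong beside these values. With B3LYP-D3(BJ)/def2-SVP as the reference, B3LYP/6-31G(d)//B3LYP-D3(BJ)/def2-SVP gives a barrier, counted from the reactant at its lowest located minimum, that is 5.8 kcal/mol higher, in electronic energy in the gas phase. With B3LYP-D3(BJ)/def2-SVP as the reference, PBE0-D3(BJ)/def2-TZVP//B3LYP-D3(BJ)/def2-SVP moves the barrier, counted from the reactant at its lowest located minimum, by no more than 0.8 kcal/mol, in electronic energy in the gas phase: the two values count as about the same.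

Where does the step lead? The path ends with a reaction energy of -34.1 kcal/mol in electronic energy between the minima at the two ends of the path at B3LYP-D3(BJ)/def2-SVP in the gas phase. The same minima show a reaction energy of -38.2 kcal/mol in electronic energy between the minima at the two ends of the path at ωB97M-V/def2-TZVP//B3LYP-D3(BJ)/def2-SVP in the gas phase.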